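`[H]/[N:4]=[C:8](/OC)[C:5](C)(O)[O:7]C`

The ring in which the bonds change has four atoms at the saddle point: N4, C8, C5 and O7. In the reactant `[H]/[N:4]=[C:8](/OC)[C:5](C)(O)[O:7]C`, N4 is doubly bonded to C8, C8 is singly bonded to C5, and C5 carries the methoxy oxygen O7 beside a methyl and a hydroxyl group. C8 bears a methoxy group of its own.

What has to happen to reach `CO[C:8]1([O:7]C)[NH:4][C:5]1(C)O`? The methoxy group on O7 moves from one carbon to its neighbour: C5-O7 breaks and C8-O7 forms. The nitrogen takes the vacated place, so that C5-N4 forms. The C8-N4 bond drops to a single bond. The product holds a three-membered ring of N4, C8 and C5, with two methoxy groups on C8 and the hydrogen still on N4.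

From where are the energies of this step counted, and with what method were the structures found? In what follows, barriers are counted from the minimum at the reactant end of the path; unless something else is named they are given in electronic energy, in the gas phase, at B3LYP-D3(BJ)/def2-SVP.

How high is the climb to the saddle point with the structures' own method? The calculation gives a barrier of 63.2 kcal/mol in electronic energy above the minimum at the reactant end of the path at B3LYP-D3(BJ)/def2-SVP in the gas phase.

Where does the three-membered ring lie against the open reactant? For the whole step the calculation gives a 22.0 kcal/mol reaction energy in electronic energy between the minima at the two ends of the path at B3LYP-D3(BJ)/def2-SVP in the gas phase.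

What does the dispersion term contribute to the barrier? Single points on the same set of structures with the term switched off give a barrier of 63.2 kcal/mol in electronic energy above the minimum at the reactant end of the path at B3LYP/def2-SVP//B3LYP-D3(BJ)/def2-SVP in the gas phase. By the calculation, at B3LYP-D3(BJ)/def2-SVP, in electronic energy, the D3(BJ) dispersion term moves the barrier, counted from the minimum at the reactant end of the path, by 0.0 kcal/mol, which counts as about the same. For the reaction energy these single points give a 21.5 kcal/mol reaction energy in electronic energy between the minima at the two ends of the path at B3LYP/def2-SVP//B3LYP-D3(BJ)/def2-SVP in the gas phase.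

What comes out when the same structures are taken to another level? The next single points yield a barrier of 70.5 kcal/mol in electronic energy above the minimum at the reactant end of the path at M06-2X/def2-TZVP//B3LYP-D3(BJ)/def2-SVP in the gas phase. According to the calculation, going from B3LYP-D3(BJ)/def2-SVP to M06-2X/def2-TZVP//B3LYP-D3(BJ)/def2-SVP, in electronic energy in the gas phase, raises the barrier, counted from the minimum at the reactant end of the path, by 7.3 kcal/mol. For the two ends of the path the same single points give a 19.7 kcal/mol reaction energy in electronic energy between the minima at the two ends of the path at M06-2X/def2-TZVP//B3LYP-D3(BJ)/def2-SVP in the gas phase.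

One level remains, again as single points on the unchanged structures. What does it make of the reaction energy and of the barrier? For the reaction energy the calculation gives a 20.8 kcal/mol reaction energy in electronic energy between the minima at the two ends of the path at ωB97M-V/def2-TZVP//B3LYP-D3(BJ)/def2-SVP in the gas phase. For the climb to the four-atom ring of N4, C8, C5 and O7 it gives a barrier of 67.0 kcal/mol in electronic energy above the minimum at the reactant end of the path at ωB97M-V/def2-TZVP//B3LYP-D3(BJ)/def2-SVP in the gas phase. By the calculation, going from B3LYP-D3(BJ)/def2-SVP to ωB97M-V/def2-TZVP//B3LYP-D3(BJ)/def2-SVP, in electronic energy in the gas phase, raises the barrier, counted from the minimum at the reactant end of the path, by 3.9 kcal/mol.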